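What exactly is drawn? The step as written is `CCC(=O)[N-:7][N+:4](C)=[CH2:8].N#CC[C:1]#[CH:9]>>CCC(=O)[N:7]1[N:4](C)[CH2:8][CH:9]=[C:1]1CC#N`. On the left, N7 carries the propanoyl group and a formal negative charge. N4 carries a methyl group and a formal positive charge, and it is double-bonded to the methylene end C8. In `[CH:9]#[C:1]CC#N`, C9 is the terminal carbon with its hydrogen, and C1 carries the cyanomethyl group. Two bonds form, C8-C9 and N7-C1, and the product holds a five-membered ring of N7, N4, C8, C9 and C1. The propanoyl group stays on N7, and the cyanomethyl group stays on C1. C8-N4 drops to a single bond. C9-C1, drawn triple on the left, stands double in the product.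

As drawn, from left to right, this step is a 1,3-dipolar cycloaddition of an azomethine imine to an alkyne.

What is a single barrier for this step worth until its level is named? The saddle point and the minima on both sides were optimised at B3LYP-D3(BJ)/def2-SVP, and each other level here is a single point on those structures. So what has to be known? How high is the barrier at each level, how large is the reaction energy, and how far does each barrier stand from the one at the geometry's own level?

Before any number, a word on terms: the setting, unless another is named: electronic energy, B3LYP-D3(BJ)/def2-SVP, the gas phase, with a barrier measured from the separated molecules. The starting value is a barrier of 6.2 kcal/mol at B3LYP-D3(BJ)/def2-SVP in the gas phase, in electronic energy, above the separated molecules. What does the first single point bring? The calculation arrives at a barrier of 15.2 kcal/mol at B3LYP/6-31G(d)//B3LYP-D3(BJ)/def2-SVP in the gas phase, in electronic energy, above the separated molecules. Now the basis set stays and another functional comes in, which yields a barrier of 9.0 kcal/mol at M06-2X/6-31G(d)//B3LYP-D3(BJ)/def2-SVP in the gas phase, in electronic energy, above the separated molecules. Then that functional stays and the basis set is exchanged, and the result is a barrier of 12.1 kcal/mol at M06-2X/def2-TZVP//B3LYP-D3(BJ)/def2-SVP in the gas phase, in electronic energy, above the separated molecules. Two other levels remain. One of them offers a barrier of 8.3 kcal/mol at PBE0-D3(BJ)/def2-TZVP//B3LYP-D3(BJ)/def2-SVP in the gas phase, in electronic energy, above the separated molecules. The other has a barrier of 9.1 kcal/mol at ωB97X-D/def2-SVP//B3LYP-D3(BJ)/def2-SVP in the gas phase, in electronic energy, above the separated molecules.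

And the far end of the path, the product? The geometry's own level has a reaction energy of -69.3 kcal/mol at B3LYP-D3(BJ)/def2-SVP in the gas phase, in electronic energy, between the separate, relaxed molecules of the two sides. The first single point gives a reaction energy of -61.1 kcal/mol at B3LYP/6-31G(d)//B3LYP-D3(BJ)/def2-SVP in the gas phase, in electronic energy, between the separate, relaxed molecules of the two sides. Its neighbour on the same basis set comes to a reaction energy of -72.3 kcal/mol at M06-2X/6-31G(d)//B3LYP-D3(BJ)/def2-SVP in the gas phase, in electronic energy, between the separate, relaxed molecules of the two sides. Exchanging the basis set brings a reaction energy of -65.0 kcal/mol at M06-2X/def2-TZVP//B3LYP-D3(BJ)/def2-SVP in the gas phase, in electronic energy, between the separate, relaxed molecules of the two sides. The next level reports a reaction energy of -71.5 kcal/mol at PBE0-D3(BJ)/def2-TZVP//B3LYP-D3(BJ)/def2-SVP in the gas phase, in electronic energy, between the separate, relaxed molecules of the two sides. For the remaining level the value is a reaction energy of -75.8 kcal/mol at ωB97X-D/def2-SVP//B3LYP-D3(BJ)/def2-SVP in the gas phase, in electronic energy, between the separate, relaxed molecules of the two sides.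

How far, then, does each barrier stand from the starting value? Taking the levels in the same order, in electronic energy in the gas phase, the change from B3LYP-D3(BJ)/def2-SVP to B3LYP/6-31G(d)//B3LYP-D3(BJ)/def2-SVP raises the barrier, counted from the separated molecules, by 9.0 kcal/mol. Next, in electronic energy in the gas phase, the change from B3LYP-D3(BJ)/def2-SVP to M06-2X/6-31G(d)//B3LYP-D3(BJ)/def2-SVP raises the barrier, counted from the separated molecules, by 2.8 kcal/mol. For the third single point, in electronic energy in the gas phase, the change from B3LYP-D3(BJ)/def2-SVP to M06-2X/def2-TZVP//B3LYP-D3(BJ)/def2-SVP raises the barrier, counted from the separated molecules, by 5.9 kcal/mol. For the fourth, in electronic energy in the gas phase, the change from B3LYP-D3(BJ)/def2-SVP to PBE0-D3(BJ)/def2-TZVP//B3LYP-D3(BJ)/def2-SVP raises the barrier, counted from the separated molecules, by 2.1 kcal/mol. And for the last of the five, in electronic energy in the gas phase, the change from B3LYP-D3(BJ)/def2-SVP to ωB97X-D/def2-SVP//B3LYP-D3(BJ)/def2-SVP raises the barrier, counted from the separated molecules, by 2.9 kcal/mol.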